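The bonds to make and break all stand in one drawing: `O=[c:5]1[o:6][n:1][c:7](-[c:9]2cccc(-c3ccc(C(F)(F)F)cc3)c2)[o:2]1>>O=[C:5]=[O:6].FC(F)(F)c1ccc(-c2ccc[c:9]([N:1]=[C:7]=[O:2])c2)cc1`. C9-N1 forms. C9-C7, N1-O6 and C5-O2 break. The step drawn here, read from left to right, is a loss of carbon dioxide from a dioxazolone to an isocyanate (the Lossen type).

Take the reactant, `O=[c:5]1[o:6][n:1][c:7](-[c:9]2cccc(-c3ccc(C(F)(F)F)cc3)c2)[o:2]1`, and go through it atom by atom. It has a five-membered ring. Walk round that ring from the carbonyl carbon C5: next comes O6, then N1, then C7, then O2, and then C5 again. C5 carries its carbonyl oxygen outside the ring, so this carbon has three oxygen neighbours. N1 has a double bond to C7 and a single bond to O6, and it bears no substituent. C7 has three neighbours: N1, O2 and the aryl carbon C9. No atom of the five-membered ring holds a hydrogen.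

Now the group on C7. C9 belongs to a benzene ring, and both ring carbons next to C9 carry hydrogen. Meta to C9, that benzene ring carries a second benzene ring, and the trifluoromethyl group stands para on this second ring. That whole aryl part comes through the step with its own bonds untouched.

Then the products. One of them is carbon dioxide, `O=[C:5]=[O:6]`. It is made of C5, O6 and the old carbonyl oxygen. O6-C5 rises to a double bond. The other product is the isocyanate `[O:2]=[C:7]=[N:1][c:9]1cccc(-c2ccc(C(F)(F)F)cc2)c1`. In it, C9 sits on N1, and N1 keeps its double bond to C7. C7-O2 rises to a double bond.

Read side by side, the two drawings say this: the aryl group starts on carbon and ends on nitrogen, and its carbon C9 changes partner from C7 to N1 in the same step. The five-membered ring is gone from both products. C5 and C7 each end as the middle carbon of a pair of double bonds, one in carbon dioxide and one in the isocyanate.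

A bond's progress is the share made of its change in Wiberg bond order from end to end of the path; the energies, electronic, in the gas phase, at B3LYP-D3(BJ)/def2-SVP, count from the minimum at the reactant end of the path. The barrier comes to 42.3 kcal/mol, the reaction energy to -44.3 kcal/mol. At the saddle point C9-N1 measures 2.15 Å (bond order 0.17), C9-C7 measures 1.53 Å (bond order 0.85), N1-O6 measures 1.93 Å (bond order 0.35) and C5-O2 measures 2.14 Å (bond order 0.19). There the four forming and breaking bonds have come 45% of their way on the mean; in its class, 65 steps computed alike, the median is 45% and eight of ten lie between 44% and 46%: this step lies at that median. Cut in two at their median reaction energy, -46.0 kcal/mol, these steps stand so: the more downhill half has its saddle points at a median of 45%, the other half at 46%: within a point of each other: in this class the two halves do not part; this step is of the less downhill half. Three classes computed alike, in the order of their median reaction energies, each with that median and with the median of how far the bonds have come at its saddle points: this step's class, 65 steps: -46.0 kcal/mol, 45%; a [3,3]-sigmatropic rearrangement of an allylic cyanate or thiocyanate to an isocyanate or isothiocyanate, 162 steps: -29.8 kcal/mol, 38%; a 1,5-electrocyclisation of a vinyldiazo compound to a 3H-pyrazole, 58 steps: -2.4 kcal/mol, 41%. On a next step of this step's class allow for one point to either side of the class's median: eight of ten or more of its steps lie within that. At the more reliable ωB97M-V/def2-TZVP the median reaction energy for the 1,5-electrocyclisation of a vinyldiazo compound to a 3H-pyrazole would be about -9 kcal/mol in place of -2.4 kcal/mol.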